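Student: How close can someone get to the transition state of this step with nothing but the drawn structures?

Tutor: Begin with what the forecaster had in front of it. It could see the structures and the bonds that change, and it saw no number of the calculation: no energy, no distance, no bond order. So let us look at what it looked at. Here is the step as drawn: `C[S:8][O:4][CH2:2][C:1]#[C:7]c1ccc([N+](=O)[O-])cc1>>C[S@:8](=[O:4])[C:7](c1ccc([N+](=O)[O-])cc1)=[C:1]=[CH2:2]`. As drawn, from left to right, this step is a [2,3]-sigmatropic rearrangement of a propargylic sulfenate to an allenyl sulfoxide.

Read the left side atom by atom. S8 carries a methyl group and is bonded to O4. O4 is bonded to the methylene carbon C2, and C2 is bonded to C1, which is joined to C7 by a triple bond. C7 bears a para-nitrophenyl ring. On the right side S8 still carries its methyl group, is bonded to C7 and is doubly bonded to O4, while C7, C1 and C2 form an allene. So C7-S8 forms and C2-O4 breaks, C1-C2 rises to a double bond, and the triple bond between C7 and C1 becomes a double bond. At the transition state the reacting atoms S8, O4, C2, C1 and C7 form a ring of five atoms.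

Now the reasoning. The forecaster reasoned that a weak sulfur-oxygen single bond would be traded for a strong and polar sulfur-oxygen double bond. It reasoned that the step should therefore have a large driving force. That driving force should place the transition state nearer the reactant than the product. The carbon-oxygen bond should then be only moderately stretched, and the carbon-sulfur bond should still be long. The forecaster thought that negative charge would build at C7 as sulfur arrived there. The para-nitrophenyl ring should take up that charge and lower the barrier. The forecaster concluded that the transition state would be early, and it guessed a value for the barrier and for each of the two lengths.

Now to the calculation, one question at a time. Start with the energies: what follows is free energy (low modes after Grimme, 1 M) at ωB97M-V/def2-TZVP on geometries from B3LYP-D3(BJ)/def2-SVP in the gas phase, with each barrier counted from the minimum at the reactant end of the path, wherever nothing else is named. Across the whole step the calculation arrives at a -2.7 kcal/mol reaction energy at ωB97M-V/def2-TZVP//B3LYP-D3(BJ)/def2-SVP in the gas phase, in free energy (low modes after Grimme, 1 M), between the minima at the two ends of the path. At this level, and between these minima, the driving force is smaller than the forecaster expected. On the way the molecule has to pass over a barrier of 19.9 kcal/mol at ωB97M-V/def2-TZVP//B3LYP-D3(BJ)/def2-SVP in the gas phase, in free energy (low modes after Grimme, 1 M), above the minimum at the reactant end of the path. The blind forecast of 17.5 kcal/mol for the barrier in free energy (low modes after Grimme, 1 M) above the minimum at the reactant end of the path at ωB97M-V/def2-TZVP//B3LYP-D3(BJ)/def2-SVP in the gas phase came out 2.4 kcal/mol too low.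

Next comes the geometry at the top of that climb. The optimised transition state has a single imaginary frequency of 357i cm-1, and the path has a single stage. Take the bond that breaks: the calculation has C2-O4 at 1.42 Å at the reactant end of the path and C2-O4 at 1.84 Å at the transition state. The forecast of 2.00 Å for C2-O4 came out 0.16 Å too long. Turn to the bond that forms, with C7-S8 at 1.87 Å at the product end of the path and C7-S8 at 2.22 Å at the transition state. The forecast of 2.45 Å for C7-S8 came out 0.23 Å too long. One more look, this time at the motion across the top. Of the stretching of the two forming and breaking bonds in the imaginary mode, C2-O4 makes up 90%.

How far have the bonds come? By bond order is meant the Wiberg bond order in the IAO basis, by charge the IAO charge, at B3LYP-D3(BJ)/def2-SVP. The two bonds in question show a bond order of 0.45 for C7-S8 at the transition state and a bond order of 0.51 for C2-O4. Around the ring the calculation has a bond order of 1.40 for C1-C2, a bond order of 1.11 for O4-S8 and a bond order of 2.17 for C7-C1. S8 carries a charge of 0.33 e on S8 at the reactant end of the path and then a charge of 0.72 e on S8 at the transition state. Its neighbour O4 carries a charge of -0.49 e on O4 at the reactant end of the path and then a charge of -0.64 e on O4 at the transition state. Put into percentages, C7-S8 stands at 59% of its change in bond order, and C2-O4 stands at 47% of its change in bond order. The two forming and breaking bonds have made 53% of their change in bond order on average. The blind forecast that the transition state would be early does not hold: this is a central transition state.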